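A: Here is the step as drawn: `[C@]1(Cc2[nH]c(=O)on2)(CC[CH2:5][C@H](C1)C)CN.O=C1c2c(cccc2)C(=O)[N:4]1[O:9]>>o1c([nH]c(n1)C[C@]1(CN)CC[CH:5][C@H](C1)C)=O.O=C1[N:4]([OH:9])C(c2ccccc21)=O`. H5-O9 has to form and C5-H5 has to break.

B: What is bonded to those atoms?

A: C5 is a ring carbon of the substrate. It carries H5 and a second hydrogen, and its two ring neighbours are carbons. One neighbour bears the methyl group and the other is a methylene.

B: What else does the ring carry?

A: The ring has six members. One ring carbon bears an aminomethyl group and also a methylene tied to a five-membered ring of two nitrogens, one oxygen and two carbons, one of those carbons being a carbonyl carbon.

B: And the other partner?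

A: In the phthalimide oxyl, O9 is bonded to N4, and N4 is bonded to two carbonyl carbons. As drawn, O9 carries the unpaired electron. On the product side, C5 carries it and O9 bears the former H5.

A: In kind, the step is a hydrogen atom transfer to the phthalimide N-oxyl radical.

B: Is H5 closer to C5 or to O9 at the saddle point?

A: The optimised saddle point has H5-O9 at 1.20 Å and C5-H5 at 1.34 Å at the transition state. For comparison, the computation finds C5-H5 of length 1.09 Å in the path's first minimum and H5-O9 at 0.98 Å at the product end of the path.

B: What about N4-O9, drawn as a single bond on both sides?

A: Side by side, the computed structures have N4-O9 at 1.25 Å at the reactant end of the path, N4-O9 at 1.33 Å in the transition structure and N4-O9 at 1.37 Å in the path's last minimum.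

B: Now the energies. How high is the climb?

A: For what comes now, the measure is gas-phase electronic energy, from the partners' complex. The neural network potential OrbMol v2 gave both geometries and energies. The potential mimics ωB97M-V with def2-TZVPD. A small network trained on related steps at the potential's target DFT level corrected each electronic energy. The climb comes out as a 27.2 kcal/mol barrier. Just one starting arrangement and conformer of the partners was followed.

B: And where does the step end?

A: Next comes a 19.0 kcal/mol reaction energy from start to end of the path, the products lying together as one complex. Zero-point energy is not part of the electronic energies, while a hydrogen moves in this step.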